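`F[C:4]F.C1CC[C:9](C2OCCO2)=[CH:7]C1`

C4-C7, C4-C9 and C7-C9 are the bonds to watch in `F[C:4]F.C1CC[C:9](C2OCCO2)=[CH:7]C1>>F[C:4]1(F)[C@H:7]2CCCC[C@@:9]12C1OCCO1`. As drawn, from left to right, this step is an addition of a singlet carbene to an alkene (cyclopropanation).

What do you have on the left? Two molecules. The carbene is a single carbon, C4, with two fluorine atoms on it and nothing else. The alkene is a six-membered carbon ring whose one double bond is C7-C9. And what sits on the two alkene carbons? C7 carries one hydrogen. C9 carries no hydrogen; it bears a dioxolane ring, a five-membered ring with two oxygen atoms, attached through the carbon that stands between those oxygens.

Now look at the right. You find one molecule. Which bonds are new? C4-C7 forms and C4-C9 forms, both at the carbene carbon. Which are gone? No pair of atoms comes apart, but C7-C9 drops to a single bond. C4, C7 and C9 now make a three-membered ring, and that ring shares C7-C9 with the six-membered ring. What has become of the two alkene carbons? Each is a stereocentre in the product as drawn, and C9 has four bonds to carbon, one of them to the dioxolane ring.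

A reaction energy here is the product side's energy less the reactant side's, taken between the separate, relaxed molecules of the two sides; geometries, harmonic frequencies and energies are all computed at B3LYP-D3(BJ)/def2-SVP in the gas phase; the class is one in which two molecules become one. In electronic energy the reaction energy is -54.9 kcal/mol, with zero-point energy -50.7 kcal/mol: this step's correction comes to +4.2 kcal/mol. Zero-point energy is what vibrations hold even at absolute zero; where two molecules join, part of their translation and rotation turns into new vibrations, which add to the product side's zero-point energy. Over 22,029 computed steps of every class in which two molecules become one (up to 28 non-hydrogen atoms), the median correction is +4.5 kcal/mol, four in five from +3.4 kcal/mol to +5.6 kcal/mol; without a class to go by, the estimate is the electronic reaction energy plus 4.5 kcal/mol, give or take 1.1 kcal/mol. That count is mostly of cycloadditions, though, and a whole class of any kind can lie outside its margin. Within the class, over 134 counted steps, the correction has its median at +4.0 kcal/mol; +3.6 kcal/mol to +4.3 kcal/mol holds four of five; this step lies inside that range. The reaction energy with zero-point energy of a further step of this class is estimated by its electronic reaction energy plus 4.0 kcal/mol, the margin being 0.4 kcal/mol, that range's farthest reach from its median; a margin here is on the correction alone, not on the reaction energy's own accuracy. Here the rule by the count of molecules yields -50.4 kcal/mol and the calculation -50.7 kcal/mol: a gap of 0.3 kcal/mol, inside that rule's margin of 1.1 kcal/mol. With the class's median instead, -54.9 kcal/mol plus 4.0 kcal/mol makes -50.9 kcal/mol, 0.2 kcal/mol away from the computed -50.7 kcal/mol, inside the class's margin of 0.4 kcal/mol; here the class's rule comes nearer.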